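Which groups sit on the reacting atoms of `CC(C)(C)[CH2:1][C:9][N:8](C)C>>CC(C)(C)/[CH:1]=[CH:9]/[N:8](C)C`? C1 is a methylene carbon. It carries a tert-butyl group, the named hydrogen H1, a second hydrogen with no label, and C9. C9 carries no hydrogen at all. Its two neighbours as drawn are C1 and N8, and N8 bears two methyl groups, which makes a dimethylamino group on C9.

The step drawn here, read from left to right, is a 1,2-shift of hydrogen in a singlet carbene.

Which atom is the carbene centre? It is C9, the carbon drawn with two bonds and no hydrogen. The drawing puts no formal charge on any atom, and the carbon chain runs from the tert-butyl group through C1 to C9.

Which atoms take part in the shift? Reactant and product have the same atoms, so this is one molecule turning into an isomer, with nothing added and nothing lost. The hydrogen that moves is H1. It starts on C1, the direct neighbour of C9, and it ends on C9. The unnamed hydrogen on C1 stays where it is.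

Which bonds change as drawn? H1-C1 breaks. H1-C9 forms. C1-C9 rises to a double bond. N8-C9 is drawn as a single bond on both sides. The tert-butyl group and the two methyl groups on N8 hold no bond on the list of changes.

What is new in the product? It is an alkene with the new double bond C1-C9. C1 bears the tert-butyl group and one hydrogen, and C9 bears the dimethylamino group and the former H1. As drawn, the tert-butyl and dimethylamino groups stand on opposite sides of that double bond.

Counted from the reactant at its lowest located minimum; in this class one molecule passes through the saddle point; all at B3LYP-D3(BJ)/def2-SVP, geometries and harmonic frequencies too, as an ideal gas at 298.15 K and 1 atm. The Gibbs free energy of activation is the electronic barrier plus the changes in zero-point energy and thermal enthalpy, plus the entropy term, which is minus the temperature times the change in entropy. In electronic energy 29.9 kcal/mol, in free energy 27.6 kcal/mol: this reaction's correction comes to -2.3 kcal/mol. Over 117 counted reactions of the class: a median of -1.6 kcal/mol, -2.6 kcal/mol to -0.8 kcal/mol for four in five; here it lies inside that range. For a further reaction of the class: its electronic barrier less 1.6 kcal/mol, margin 1.0 kcal/mol: enough in at least four of five counted reactions. What the median correction gives here, 28.3 kcal/mol, misses the computed 27.6 kcal/mol by 0.7 kcal/mol: inside the margin.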